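In `C/[N:7]=[C:3](C)/[CH:8]=[C:4](/C)[O:1][C:5](=O)c1ccoc1>>C[N:7](/[C:3](C)=[CH:8]\[C:4](C)=[O:1])[C:5](=O)c1ccoc1`, N7-C5 forms and O1-C5 breaks. The step drawn here, read from left to right, is a 1,5-shift of an acyl group from oxygen to nitrogen.

The reactant is an open-chain enol ester that also holds an imine. O1 links C5 to C4. C5 is the carbonyl carbon of the acyl group, and besides its carbonyl oxygen it bears a furan ring, attached through a ring carbon that is one atom removed from the ring oxygen. C4 bears a methyl group and is double-bonded to C8, which carries one hydrogen. C8 is bound to C3, which bears a methyl group of its own and is double-bonded to N7. N7 carries a methyl group. The chain O1, C4, C8, C3, N7 joins the atom that holds the acyl group in the reactant to the atom that holds it in the product. The product is an amide in which N7 bears three carbon substituents: its methyl group, C3 and C5. O1 is a ketone oxygen on C4 in this molecule. Along the chain, N7-C3 drops to a single bond, C3-C8 rises to a double bond, C8-C4 drops to a single bond and C4-O1 rises to a double bond.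

Every structure stays as optimised in the gas phase; a solvent model changes the energy alone; each barrier stands above the reactant at its lowest located minimum; barriers are told in electronic energy, at B3LYP-D3(BJ)/def2-SVP. The barrier of this step is 6.8 kcal/mol in the gas phase, 5.5 kcal/mol in a conductor-like polarizable continuum model of toluene, and the shift is -1.3 kcal/mol. In the class as counted, 155 steps, eight of ten shifts lie from -1.5 kcal/mol to -0.2 kcal/mol, around a median of -0.9 kcal/mol; this step is one of the counted; it lies within that span. When a further step of the class is taken up, the barrier in the gas phase less 0.9 kcal/mol serves as the estimate of the one in the conductor-like model of toluene, in most cases within 0.7 kcal/mol, the farthest that the span runs from its median; what the margin covers is the shift's spread among the counted steps, not a model's error; more than half of the median shift is margin here (0.7 kcal/mol of 0.9 kcal/mol): the direction carries to a further step, the size much less so. On the present step 6.8 kcal/mol less 0.9 kcal/mol comes out at 5.9 kcal/mol, beside 5.5 kcal/mol computed in the conductor-like model of toluene; the two lie 0.4 kcal/mol apart, inside the margin; with nothing taken off the gap would be 1.3 kcal/mol.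

How often such an estimate holds was counted on some computed cases of the class; for further cases it may hold less often.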